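Which bonds have to be made and broken in `[H]/N=C/[C:6](N)([C:5]#C)[C-:2]=[NH2+:8]>>[H]/N=C/[C:6](N)=[C:2](/[C:5]#C)[NH2:8]`, and what should I allow for on the barrier of this step?

C2-C5 has to be made and C6-C5 has to be broken. A class here gathers steps in which the same bonds change; in this step a carbon-carbon bond forms, a carbon-carbon bond breaks, a carbon-carbon single bond becomes a double bond and a carbon-nitrogen double bond becomes a single bond; its fellow members are steps that start from one molecule, from a public data set, recomputed here. For the class it counts which bonds change and which of them share an atom, nothing else in the molecule; no member has more than 10 non-hydrogen atoms.

Start with the reactant, a single open-chain molecule that is neutral overall and carries two formal charges. C2 bears the negative charge and has two neighbours, C6 and N8. N8 bears the positive charge and two hydrogens, and a double bond joins it to C2. C6 is a saturated carbon with four substituents: C2, an amino group, an iminomethyl group whose nitrogen carries a hydrogen, and the ethynyl group, attached through C5. The ethynyl group is the one that travels: it leaves C6 and lands on C2, the neighbouring carbon. C2-N8 drops to a single bond and C2-C6 rises to a double bond. At the saddle point, three of the four labelled atoms form a ring, and the other labelled atom lies outside it. The product, `[H]/N=C/[C:6](N)=[C:2](\[NH2:8])[C:5]#C`, carries no formal charges. C2 now bears the ethynyl group and the amino group of N8, and across the new double bond C6 bears its amino group and the iminomethyl group.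

The geometries come from B3LYP-D3(BJ)/def2-SVP; the barriers, electronic energies in the gas phase, count from the minimum at the reactant end of the path. Between B3LYP/def2-SVP and B3LYP-D3(BJ)/def2-SVP this step's barrier moves by +0.4 kcal/mol: from 23.8 kcal/mol to 24.2 kcal/mol. In its class, 137 steps computed alike, the same change comes to +0.2 kcal/mol in the median and to between -0.4 kcal/mol and +0.6 kcal/mol in eight of ten: this step lies inside that span. The class's median move is small, +0.2 kcal/mol, so it is the allowance that counts; take the barrier at B3LYP/def2-SVP of a next step computed alike and add the median of its class; the barrier at B3LYP-D3(BJ)/def2-SVP should lie within 0.6 kcal/mol of that: of the steps counted, eight of ten or more bear that out. If nothing is added, this step's barrier at B3LYP/def2-SVP is 0.4 kcal/mol off the one at B3LYP-D3(BJ)/def2-SVP; the sum with the median, 24.0 kcal/mol, is 0.2 kcal/mol off, within the allowance. The 137 steps counted include this step.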